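`N#Cc1cccc([C:3]#[N+:8][O-:6])c1.C[C:4]#[CH:7]>>C[c:4]1[c:3](-c2cccc(C#N)c2)[n:8][o:6][cH:7]1`

`Fc1ccc([C:3]#[N+:8][O-:6])cc1.C[C:4]#[CH:7]>>C[c:4]1[c:3](-c2ccc(F)cc2)[n:8][o:6][cH:7]1`

One class holds both reactions shown: taken from left to right as drawn, either one is a 1,3-dipolar cycloaddition of a nitrile oxide to an alkyne.

One group separates the 3-cyanophenyl member from the 4-fluorophenyl member: the aryl group on C3, which is 3-cyanophenyl in the one and 4-fluorophenyl in the other. Two separate molecules stand on the left-hand side of each reaction. One is the aryl nitrile oxide, in which C3 is triply bonded to N8, N8 carries a positive formal charge and O6 a negative one. The other is propyne, whose triple bond joins C4, bearing the methyl group, to C7, bearing a hydrogen. The right-hand side is one molecule, built on a ring of five atoms: C3, C4, C7, O6 and N8. Two bonds are new there, C3-C4 and O6-C7. No link between two atoms is gone. C3-N8 and C4-C7, triple on the left, are double in the ring, and the formal charges on N8 and O6 are gone. On both sides the changed group sits directly on C3, an atom whose bonds change. In the 3-cyanophenyl member the cyano group stands meta to the bond to C3; in the 4-fluorophenyl member the fluorine stands para to it. Both substituents sit on aryl carbons that are further off from the atoms whose bonds change.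

Two reaction energies within 1.0 kcal/mol of each other are too close to call; otherwise the more negative one is named as the lower; the same structures, those optimised in the gas phase, are used in both media; the four reaction energies are electronic energies, computed at B3LYP-D3(BJ)/def2-SVP; a reaction energy is, for both members, the difference between the separate, relaxed molecules of the two sides, left-hand side subtracted from right-hand side. The reaction energies in the gas phase are -79.4 kcal/mol (the 3-cyanophenyl member) and -78.0 kcal/mol (the 4-fluorophenyl member); the two differ by 1.4 kcal/mol, with the 3-cyanophenyl member the lower. In a conductor-like polarizable continuum model of toluene, -78.3 kcal/mol is computed as the reaction energy of the 3-cyanophenyl member, -77.0 kcal/mol as that of the 4-fluorophenyl member; the two differ by 1.3 kcal/mol, with the 3-cyanophenyl member the lower. On paper, the 4-fluorophenyl member's reaction forwards and the 3-cyanophenyl member's backwards add up to an exchange, whose energy is the 4-fluorophenyl member's reaction energy less the 3-cyanophenyl member's. The 3-cyanophenyl member's reaction energy shifts by +1.1 kcal/mol between the gas phase and the conductor-like model of toluene; the 4-fluorophenyl member's shifts by +1.0 kcal/mol; the difference between the two changes by 0.1 kcal/mol, from +1.4 kcal/mol to +1.3 kcal/mol. In this class, where 245 pairs of 172 reactions are counted, this change of medium shifts a reaction energy by 1.2 kcal/mol and the difference within a pair by 0.2 kcal/mol, median sizes; in eight pairs out of ten the difference changes by at most 0.4 kcal/mol; a lower member is named in the gas phase in 156 pairs; in the conductor-like model of toluene that member stays lower in 147, gives way in none, and the call is too close in 9; this pair is one of the pairs counted for the class. In the case of one more pair from this class, no correction is applied: the difference in the gas phase is taken over in the conductor-like model of toluene, and eight times out of ten that misses by 0.4 kcal/mol or less; in 147 of the 156 ranked pairs the lower member stays the same; single reaction energies are shifted at least twice as much, 1.2 kcal/mol against 0.2 kcal/mol in the median; whether the continuum model is right in itself, these counts do not say. In this pair the difference changes by 0.1 kcal/mol, within the rule's 0.4 kcal/mol; in the gas phase as in the conductor-like model of toluene, the lower reaction energy belongs to the 3-cyanophenyl member.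

How often such an estimate holds was counted on some computed cases of the class; for further cases it may hold less often.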